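The ring of four atoms in which the bonds change at the saddle point belongs to this step: `[H]/N=[C:6](\[C:9]#N)[NH:1][C:8](=O)O>>N#[C:9][C:8](=O)O.N=[C:6]=[NH:1]`. What has to be known before any energy is which atoms stand in that ring. Read from the labels, they are N1, C6, C9 and C8. In the drawn reactant, C6 bears the cyano group, whose carbon is C9, and a doubly bonded nitrogen. N1 links C6 to C8, the carbon of the carboxyl group. C8-C9 forms, while C6-C9 and N1-C8 break. N1-C6 rises to a double bond. Two molecules leave the step: `N#CC(=O)O` and `N=C=N`.

The structures of the saddle point and of the minima on both sides were optimised at B3LYP-D3(BJ)/def2-SVP. Every other level here is a single point on those geometries. So what remains open? How high is the barrier, where does the far end of the path lie, and how far do these numbers differ from level to level? The level is B3LYP-D3(BJ)/def2-SVP in the gas phase and the energies are given in electronic energy, unless something else is named; a barrier is counted from the minimum at the reactant end of the path.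

Start with the level that produced the structures. For the climb, the calculation has an 81.4 kcal/mol barrier in electronic energy above the minimum at the reactant end of the path at B3LYP-D3(BJ)/def2-SVP in the gas phase. And the far end of the path? Here the computed value is a 26.5 kcal/mol reaction energy in electronic energy between the minima at the two ends of the path at B3LYP-D3(BJ)/def2-SVP in the gas phase.

What does the dispersion term contribute to that climb? At B3LYP-D3(BJ)/def2-SVP, in electronic energy, the D3(BJ) dispersion term moves the barrier, counted from the minimum at the reactant end of the path, by 0.1 kcal/mol, which counts as about the same. With that term taken off, next comes an 81.5 kcal/mol barrier in electronic energy above the minimum at the reactant end of the path at B3LYP/def2-SVP//B3LYP-D3(BJ)/def2-SVP in the gas phase. The two ends of the path are then separated by a 25.9 kcal/mol reaction energy in electronic energy between the minima at the two ends of the path at B3LYP/def2-SVP//B3LYP-D3(BJ)/def2-SVP in the gas phase.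

One test remains, with another functional and another basis set. What stands there for the climb? The single points on those geometries give an 80.4 kcal/mol barrier in electronic energy above the minimum at the reactant end of the path at ωB97M-V/def2-TZVP//B3LYP-D3(BJ)/def2-SVP in the gas phase. For the two ends of the path, the same geometries give a 24.5 kcal/mol reaction energy in electronic energy between the minima at the two ends of the path at ωB97M-V/def2-TZVP//B3LYP-D3(BJ)/def2-SVP in the gas phase. How large is the step between this level and the level of the structures? Going from B3LYP-D3(BJ)/def2-SVP to ωB97M-V/def2-TZVP//B3LYP-D3(BJ)/def2-SVP, in electronic energy in the gas phase, moves the barrier, counted from the minimum at the reactant end of the path, by 1.0 kcal/mol, which counts as about the same.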